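Read the chain in `[H]/[N:8]=[CH:6]\C[CH:7](C)[CH:9](O)[CH3:2]>>O[CH:9]=[CH2:2].C[CH:7]1C[CH:6]1[NH2:8]` from its two ends. C6 is double-bonded to N8, and N8 carries one hydrogen. A methylene carbon links C6 to C7, which bears a methyl group. C7 is bonded to C9, which bears the hydroxyl group, and C9 is bonded to the methyl carbon C2, which holds H2.

Which bonds must change on the way to the two products? C6-C7 forms, and a three-membered ring closes on the methylene carbon. C9-C7 breaks, which separates the two products. H2 moves from one end of the chain to the other: C2-H2 breaks and N8-H2 forms. C9-C2 rises to a double bond, and C6-N8 drops to a single bond. At the saddle point, the reacting atoms N8, C6, C7, C9, C2 and H2 form a ring of six atoms.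

How high is that saddle point, and how much does the number change from level to level? The saddle point and the minima on both sides were optimised at B3LYP-D3(BJ)/def2-SVP, and each other level is a single point on those geometries. What follows is electronic energy at B3LYP-D3(BJ)/def2-SVP in the gas phase wherever nothing else is named, with each barrier counted from the minimum at the reactant end of the path. The calculation finds a barrier of 78.2 kcal/mol in electronic energy above the minimum at the reactant end of the path at B3LYP-D3(BJ)/def2-SVP in the gas phase. The two ends of the path are separated by a reaction energy in electronic energy between the minima at the two ends of the path at B3LYP-D3(BJ)/def2-SVP in the gas phase that comes to 28.5 kcal/mol.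

What does B3LYP/def2-SVP give for the same saddle point? Single points on those geometries yield a barrier of 78.9 kcal/mol in electronic energy above the minimum at the reactant end of the path at B3LYP/def2-SVP//B3LYP-D3(BJ)/def2-SVP in the gas phase. For the two ends, they yield a reaction energy in electronic energy between the minima at the two ends of the path at B3LYP/def2-SVP//B3LYP-D3(BJ)/def2-SVP in the gas phase that comes to 25.7 kcal/mol. Going from B3LYP-D3(BJ)/def2-SVP to B3LYP/def2-SVP//B3LYP-D3(BJ)/def2-SVP, in electronic energy in the gas phase, moves the barrier, counted from the minimum at the reactant end of the path, by 0.7 kcal/mol, which counts as about the same.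

What comes from M06-2X/def2-TZVP? Single points on the same geometries bring a barrier of 85.2 kcal/mol in electronic energy above the minimum at the reactant end of the path at M06-2X/def2-TZVP//B3LYP-D3(BJ)/def2-SVP in the gas phase. Between the ends of the path stands a reaction energy in electronic energy between the minima at the two ends of the path at M06-2X/def2-TZVP//B3LYP-D3(BJ)/def2-SVP in the gas phase that comes to 26.6 kcal/mol. Going from B3LYP-D3(BJ)/def2-SVP to M06-2X/def2-TZVP//B3LYP-D3(BJ)/def2-SVP, in electronic energy in the gas phase, raises the barrier, counted from the minimum at the reactant end of the path, by 7.0 kcal/mol.

And what does ωB97M-V/def2-TZVP give? Single points on those geometries deliver a barrier of 87.8 kcal/mol in electronic energy above the minimum at the reactant end of the path at ωB97M-V/def2-TZVP//B3LYP-D3(BJ)/def2-SVP in the gas phase. For the ends of the path, they deliver a reaction energy in electronic energy between the minima at the two ends of the path at ωB97M-V/def2-TZVP//B3LYP-D3(BJ)/def2-SVP in the gas phase that comes to 28.7 kcal/mol. Going from B3LYP-D3(BJ)/def2-SVP to ωB97M-V/def2-TZVP//B3LYP-D3(BJ)/def2-SVP, in electronic energy in the gas phase, raises the barrier, counted from the minimum at the reactant end of the path, by 9.6 kcal/mol.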